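The forecaster's first thought on seeing `CC(C)=C(O)C(N)O` next to `CC(C)(O)/C(O)=C/N` would be that a hydroxyl group walks from one end of a three-carbon unit to the other. Let us put that on the board with the labels: `C[C:3](C)=[C:8](O)[CH:5](N)[OH:4]>>C[C:3](C)([OH:4])/[C:8](O)=[CH:5]/N`. O4 sits on C5, the carbon that also bears the amino group. C8 in the middle carries its own hydroxyl group, and C3 at the other end carries the two methyl groups. As drawn, C5-O4 breaks and C3-O4 forms. The reacting atoms C3, C8, C5 and O4 close a ring of four atoms at the transition state.

Now the reasoning from the structures alone. The forecaster reasoned that a four-centre migration of this kind should be costly unless the transition state could take on ionic character. It reasoned that the amino group on C5 would support positive charge as the old bond stretches, and that the hydroxyl group on C8 and the methyl groups on C3 would help likewise, though it was probably mistaken about that hydroxyl group, since an allyl cation carries its charge mainly at the ends and C8 is the middle carbon. The forecaster pictured O4 bridging the two end carbons with some negative charge of its own, so both carbon-oxygen distances should be long at once. It expected the forming distance to be somewhat the longer of the two, since the forecaster thought the bond to the tertiary carbon would be weaker. The forecaster mistakenly judged the two alkenes to be of like substitution, though the reactant's is tetrasubstituted and the product's trisubstituted, and so thought the transition state should be central. It expected all this donor support to bring the barrier down, while the four-centre geometry and the charge separation would still keep it up.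

We turn to the geometry of the saddle point and begin with the new bond. The optimised structure has a C3-O4 distance of 2.25 Å at the transition state, against a C3-O4 distance of 1.42 Å at the product end of the path. The blind forecast of 2.15 Å for C3-O4 at the transition state was 0.10 Å too short, which counts as a hit. Next to it on the board goes the old bond, where the calculation finds a C5-O4 distance of 2.26 Å, starting out from a C5-O4 distance of 1.43 Å at the reactant end of the path. On that distance, the blind forecast of 2.05 Å for C5-O4 at the transition state was 0.21 Å too short.

How far along are the two bonds electronically? A word on conventions: the charges are IAO charges and the bond orders are of Wiberg's kind, in the IAO basis, at B3LYP-D3(BJ)/def2-SVP. By that count C3-O4 has covered 28% of the way to its product bond order at the transition state, whereas C5-O4 has covered 70% of the way to its product bond order. We also note that on average the two forming and breaking bonds stand at 49% of their change in bond order. As to where the saddle point lies on the path, the blind forecast that the transition state would be central holds: this is a central transition state.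

What remains is the height of the climb. For the energies, what follows is electronic energy at ωB97M-V/def2-TZVP on geometries from B3LYP-D3(BJ)/def2-SVP in the gas phase wherever nothing else is named, with each barrier counted from the minimum at the reactant end of the path. The end points are linked by a reaction energy of -1.6 kcal/mol in electronic energy between the minima at the two ends of the path at ωB97M-V/def2-TZVP//B3LYP-D3(BJ)/def2-SVP in the gas phase. For the climb itself we write down a barrier in electronic energy above the minimum at the reactant end of the path at ωB97M-V/def2-TZVP//B3LYP-D3(BJ)/def2-SVP in the gas phase that comes to 55.3 kcal/mol. The blind forecast of 32.0 kcal/mol for the barrier in electronic energy above the minimum at the reactant end of the path at ωB97M-V/def2-TZVP//B3LYP-D3(BJ)/def2-SVP in the gas phase was 23.3 kcal/mol too low.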